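On first sight of the structures, the forecaster thought of one thing: charge that would have to be paid for in the gas phase.

`c1(nn[nH]n1)-c1ccccc1-c1c(c2cc(Cn3c(C(=O)N(C)C)[c:3]([Cl:8])nc3CCCC)ccc2o1)Br.C1CC[NH:7]C1>>c1c(-c2c(c3cc(Cn4c([c:3](nc4CCCC)[NH+:7]4CCCC4)C(=O)N(C)C)ccc3o2)Br)c(-c2nn[nH]n2)ccc1.[Cl-:8]`

The change drawn is an attack by a neutral amine on a heteroaryl carbon that bears chlorine.

What do the drawings fix? In the substrate, C3 is a carbon of a five-membered ring with two nitrogens. It bears Cl8 and stands between a ring nitrogen and the carbon with the dimethylamide group. The pyrrolidine brings N7, which carries one hydrogen and keeps it in the product. Between the two sides C3-N7 forms and C3-Cl8 breaks. N7 in the product bears a formal positive charge, and Cl8 stands apart as chloride.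

What should all this cost? The forecaster judged the ring a poor electrophile, and it expected only weak help from the neighbouring ring nitrogen and the dimethylamide group. The forecaster expected scant relief in the gas phase, only an attraction between the hydrogen on N7 and the leaving chloride. The forecaster concluded that disturbing the ring and separating charge should set the barrier.

What should the transition state look like? The forecaster reasoned that the charged product pair should lie above the reactants, so the transition state should be late. The forecaster expected C3-N7 to be largely formed there, though stretched beyond a normal single bond. It expected C3-Cl8 to be clearly stretched beyond its normal length.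

How high is the climb? For the numbers, the scale is gas-phase free energy (298 K and 1 atm, low modes after Grimme), from the two partners' complex. The neural network potential OrbMol v2 supplied energies and structures. The step has a barrier of 26.9 kcal/mol. The blind forecast of 45.0 kcal/mol for the barrier came out 18.1 kcal/mol too high. The barrier counts from a single conformer and arrangement of the partners, and a lower one may exist.

What about the balance of the step? Next comes a -19.0 kcal/mol reaction energy, from start to end of the path, with the products together as an ion pair. At this level and from that start, the guess that the charged product pair would lie above the reactants did not hold.

Which way has charge moved? GFN2-xTB yielded charges and Wiberg bond orders. The substrate has taken up electron density at the transition state, and the pyrrolidine has given up electron density at the transition state.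

What of the new bond? Its final figure is C3-N7 at 1.44 Å at the end of the path. Beside that stands C3-N7 at 1.81 Å at the saddle, with a C3-N7 bond order of 0.48. The guess of 1.68 Å for C3-N7 ended up 0.13 Å too short.

And the bond to chlorine? The substrate offers C3-Cl8 at 1.71 Å at the reactant end of the path. Beside that stands C3-Cl8 at 1.82 Å in the transition structure, with a C3-Cl8 bond order of 0.87. The forecast of 2.40 Å for C3-Cl8 came out 0.58 Å too long. The potential approximates ωB97M-V/def2-TZVPD. A shift fitted to DFT on like steps lowered the energy of the saddle point by three tenths of a kcal/mol.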